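A methyl group, an oxazole ring and a bare methylene all sit around one ring with a nitrogen-nitrogen double bond in it: `C[C@H:5]1[CH:7]=[C:2](c2ncco2)[CH2:1][N:9]=[N:4]1>>C/[CH:5]=[CH:7]/[C:2](c1ncco1)=[CH2:1].[N:9]#[N:4]`. As drawn, from left to right, this step is a retro-Diels-Alder loss of dinitrogen from a 3,6-dihydropyridazine to a diene.

The reactant, `C[C@H:5]1[CH:7]=[C:2](c2ncco2)[CH2:1][N:9]=[N:4]1`, is a six-membered ring of four carbons and two nitrogens. N4 and N9 are joined by the double bond, and each nitrogen has one carbon neighbour in the ring. N4 is bonded to C5, a stereocentre that carries a methyl group and one hydrogen. N9 is bonded to C1, a methylene with two hydrogens and no other group. The ring's carbon-carbon double bond runs between C7 and C2. C7 carries one hydrogen and is bonded to C5. C2 carries the oxazole ring, attached through the oxazole carbon that lies between its oxygen and its nitrogen, and is bonded to C1. No bond of the oxazole ring changes in this step, and the methyl group stays on C5.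

Two bonds break: C5-N4 and C1-N9. N9-N4 rises to a triple bond, and the two nitrogens leave as `N#N`. In the carbon part, C5-C7 rises to a double bond, C2-C1 rises to a double bond, and C7-C2 drops to a single bond. What is new in `C/[CH:5]=[CH:7]/[C:2](c1ncco1)=[CH2:1]` is an open chain with two carbon-carbon double bonds: C1 is now a terminal methylene, and C5 is an alkene carbon with its methyl group and one hydrogen. As drawn, the methyl group and C2 stand trans across C5-C7.

The geometries come from B3LYP-D3(BJ)/def2-SVP; the barriers, electronic energies in the gas phase, count from the reactant at its lowest located minimum. 9.4 kcal/mol at B3LYP-D3(BJ)/def2-SVP, 7.9 kcal/mol at B3LYP-D3(BJ)/def2-TZVP: this step's barrier moves by -1.5 kcal/mol between the two. The class's own record, 326 steps computed alike: a median move of -1.7 kcal/mol, eight of ten from -2.0 kcal/mol to -1.2 kcal/mol: this step lies inside that span. The barrier at B3LYP-D3(BJ)/def2-SVP with the class's median added came within 0.5 kcal/mol of the barrier at B3LYP-D3(BJ)/def2-TZVP in eight of ten or more of these steps: allow for as much on a next step of the class. Held against this step: the sum, 7.7 kcal/mol, lies 0.2 kcal/mol from the barrier at B3LYP-D3(BJ)/def2-TZVP, 7.9 kcal/mol: inside the allowance.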